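`O=Cc1cc[c:2]([O:8]/[CH:6]=[N:9]/c2ccccc2)cc1`

Read from the structures, the groups at the reacting atoms are these: C2 is a carbon of a benzene ring that carries a formyl group at the para position, O8 links C2 to C6, C6 bears one hydrogen, and N9 bears an unsubstituted phenyl ring. The reaction as drawn is `O=Cc1cc[c:2]([O:8]/[CH:6]=[N:9]/c2ccccc2)cc1>>O=Cc1cc[c:2]([N:9](c2ccccc2)[CH:6]=[O:8])cc1`. The step drawn here, read from left to right, is a Chapman rearrangement.

The reactant is an aryl formimidate, a single neutral molecule in which O8 stands as a bridge between the formyl-bearing ring and C6, and C6 is joined to N9 by a double bond. N9 holds no hydrogen in this structure; its neighbours are C6 and one carbon of the phenyl ring. The product is an isomer of the reactant: the same atoms appear on both sides of the arrow, no second molecule enters, and neither side carries a formal charge.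

At C2, one bond forms and one breaks. C2-N9 forms and C2-O8 breaks, so the formyl-bearing ring leaves oxygen and ends on nitrogen. O8-C6 rises to a double bond, and C6-N9 drops to a single bond. The product is a formamide: N9 now bears three carbons, namely C2, C6 and the phenyl carbon, and C6 bears O8 as a carbonyl oxygen and keeps its hydrogen. The formyl group para to C2 and the phenyl ring on N9 appear unchanged on both sides, and C2 remains a member of its six-membered ring.

Both barriers are electronic energies in the gas phase, counted from the reactant at its lowest located minimum, on geometries from B3LYP-D3(BJ)/def2-SVP. Between M06-2X/def2-TZVP and ωB97M-V/def2-TZVP this step's barrier moves by -2.9 kcal/mol: from 44.1 kcal/mol to 41.2 kcal/mol. For that change the class's median is -3.1 kcal/mol over 117 steps computed alike; eight of ten lie between -3.9 kcal/mol and -2.7 kcal/mol; this step lies inside that span. What to allow for on a next step of this class computed alike: 0.8 kcal/mol around the barrier at M06-2X/def2-TZVP with the class's median added, as in eight of ten or more of these steps. For this step the sum is 41.0 kcal/mol and the barrier at ωB97M-V/def2-TZVP 41.2 kcal/mol: 0.2 kcal/mol apart, within the allowance; without the median added the miss is 2.9 kcal/mol; this step is itself among the 117 steps counted.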